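A: Look at what sits on the reacting atoms of `FC(F)(F)C(F)(F)[C:7](/[CH:4]=[CH:1]\[CH:9]=[CH2:6])=[O:8]`. C7 is a carbonyl carbon. It carries O8, the perfluoroethyl group and the chain that begins at C4. C6 is a terminal methylene carbon at the other end of that chain, bonded to C9.

B: And between the two ends?

A: Two double bonds as drawn, C1-C4 and C6-C9, joined through the single bond C9-C1. C7 and C9 stand on the same side of the C1-C4 double bond.

B: What has to change to reach `FC(F)(F)C(F)(F)[C:7]1=[CH:4][CH:1]=[CH:9][CH2:6][O:8]1`?

A: C6-O8 forms, and that closes a six-membered ring. Nothing breaks. C7-O8 drops to a single bond, C4-C7 rises to a double bond, C1-C4 drops to a single bond, C9-C1 rises to a double bond, and C6-C9 drops to a single bond.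

B: What would one make of that from the drawing alone?

A: The forecaster reasoned that this is a pericyclic ring closure of a conjugated chain of three double bonds. It therefore expected a single sweep to the ring with no intermediate. The forecaster thought that the perfluoroethyl group would ease the closure somewhat. It reasoned that the lone pairs on oxygen and the coiling of the chain would work against that. Weighing these, it guessed a height for the barrier. The forecaster pictured a saddle point about midway along the coordinate.

B: Then walk the path. What are the conventions?

A: On the energies, what follows is electronic energy at B3LYP-D3(BJ)/def2-SVP in the gas phase wherever nothing else is named, with each barrier counted from the minimum at the reactant end of the path. For the bonds, bond orders are Wiberg bond orders in the IAO basis and charges are IAO charges.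

B: Start at the reactant end. Where do C6 and O8 stand there?

A: In the calculation, at 3% of the stretch of the path in which the bonds change the electronic energy at B3LYP-D3(BJ)/def2-SVP in the gas phase is 11.4 kcal/mol above the minimum at the reactant end of the path, with C6-O8 at 2.31 Å (bond order 0.11).

B: Now the top. How high is it?

A: The path passes over a barrier of 16.2 kcal/mol in electronic energy above the minimum at the reactant end of the path at B3LYP-D3(BJ)/def2-SVP in the gas phase. A single point on the same geometry gives a barrier of 16.4 kcal/mol in electronic energy above the minimum at the reactant end of the path at ωB97M-V/def2-TZVP//B3LYP-D3(BJ)/def2-SVP in the gas phase.

B: And against the blind number?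

A: The blind forecast of 22.0 kcal/mol for the barrier in electronic energy above the minimum at the reactant end of the path at B3LYP-D3(BJ)/def2-SVP in the gas phase came out 5.8 kcal/mol too high.

B: Where on the path does that top lie?

A: By the computed bond orders, the transition state comes at 43% of the stretch of the path in which the bonds change. As to position, the blind forecast that the transition state would be central does not hold: judged by how far the bond changes have come, the transition state is early.

B: Look at the new carbon-oxygen bond on the product side.

A: Beyond the saddle point, at 76% of the stretch of the path in which the bonds change the electronic energy at B3LYP-D3(BJ)/def2-SVP in the gas phase is 8.4 kcal/mol above the minimum at the reactant end of the path, with C6-O8 at 1.68 Å (bond order 0.75).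

B: Is there any pause between the bond changes?

A: On the shape of the path, the blind forecast that the path would run in one stage holds: along the path the bonds change in one stage.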